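`CC(=O)[N-:8][N+:1](C)=[CH2:3].O=C[CH:6]=[CH2:2]>>CC(=O)[N:8]1[N:1](C)[CH2:3][CH2:2][C@H:6]1C=O` is the formyl member, and `CC(=O)[N-:8][N+:1](C)=[CH2:3].C[CH:6]=[CH2:2]>>CC(=O)[N:8]1[N:1](C)[CH2:3][CH2:2][C@H:6]1C` is the methyl member.

The two reactions shown share their class: either one, taken from left to right as drawn, is a 1,3-dipolar cycloaddition of an azomethine imine to an alkene.

The formyl member and the methyl member share one partner on the left-hand side: N8, carrying an acetyl group and a formal negative charge, is bonded to N1, which carries a methyl group, a formal positive charge and a double bond to the methylene carbon C3. Beside this partner stands an alkene, with a double bond between its terminal methylene carbon C2 and the carbon C6. The right-hand side of each reaction is one neutral molecule, a five-membered ring running through N8, N1, C3, C2 and C6 and back to N8. In this ring, the new bond C3-C2 forms between the two methylene carbons, and the new bond N8-C6 forms between the nitrogen and the substituted alkene carbon. C3-N1 drops to a single bond, and C2-C6 drops to a single bond. No pair of atoms bonded on the left-hand side is parted on the right-hand side, and the formal charges on N8 and N1 are gone. The one group changed is the substituent on C6: a formyl group in the formyl member, a methyl group in the methyl member. It sits directly on an atom whose bonds change: on the left-hand side on an alkene carbon, on the right-hand side on the ring carbon that holds the new bond to N8.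

For both members the reaction energy is taken between the separate, relaxed molecules of the two sides, right-hand side less left-hand side; neither the level nor the medium changes: each number is a reaction energy at B3LYP-D3(BJ)/def2-SVP in the gas phase; the same structures, optimised at B3LYP-D3(BJ)/def2-SVP, are used for both kinds of energy, and the harmonic frequencies come from that level; two reaction energies within 1.0 kcal/mol of each other are too close to call; otherwise the more negative one is named as the lower; each free energy is that of ideal gases at 1 atm and 298.15 K; where two molecules become one, the free motion of two is traded for vibration in one, and the entropy so lost puts the reaction energy in free energy above the electronic one.

Taken in electronic energy, the reaction energy is -46.9 kcal/mol in the formyl member's case and -49.0 kcal/mol in the methyl member's; the methyl member's reaction energy is the lower of the two, by 2.1 kcal/mol.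

In free energy the reaction energy of the formyl member is -28.9 kcal/mol and that of the methyl member -30.3 kcal/mol; the two differ by 1.4 kcal/mol, with the methyl member the lower.

The difference, the methyl member's reaction energy less the formyl member's, is what a formal exchange would cost or give: the methyl member's reaction forwards together with the formyl member's backwards.

The shifts from electronic energy to free energy are +18.0 kcal/mol (the formyl member) and +18.7 kcal/mol (the methyl member); the difference between the two changes by 0.7 kcal/mol, from -2.1 kcal/mol to -1.4 kcal/mol.

The count for this class covers 288 pairs built from 303 reactions: by size, reaction energies shift by 18.9 kcal/mol in the median and differences change by 0.5 kcal/mol; eight in ten differences change by no more than 0.9 kcal/mol; a lower member can be named in electronic energy in 200 pairs: in free energy the same member is lower in 175, the other in none, and the call is too close in 25; this pair was itself counted for the class.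

If a pair is a new one of this class, take the difference in free energy to be its value in electronic energy: within 0.9 kcal/mol of that value eight times out of ten; in 175 of the 200 ranked pairs the lower member stays the same; for a single reaction energy the median shift is 18.9 kcal/mol: at least twice a difference's 0.5 kcal/mol; the counts compare one setting with the other and give no verdict on the harmonic treatment.

For this pair the rule is off by 0.7 kcal/mol, a miss within the 0.9 kcal/mol that covers eight pairs in ten; in electronic energy as in free energy, the lower reaction energy belongs to the methyl member.

How often such an estimate holds was counted on some computed cases of the class; for further cases it may hold less often.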